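Student: In this allyl aryl ether, which bonds change when the allyl group goes over to the ring, and what does the calculation show on the atoms along the way?

Tutor: Let us begin with the drawing and read the changing bonds from it.

`O=[N+]([O-])[c:4]1[cH:12][cH:6][cH:11][c:13]([O:10][CH2:7][CH:9]=[CH2:3])[cH:5]1>>O=[N+]([O-])[C:4]1=[CH:5][C:13](=[O:10])[C@H:11]([CH2:3][CH:9]=[CH2:7])[CH:6]=[CH:12]1`

On the left stands a benzene ring that bears a nitro group at C4 and an allyloxy group at C13. The ether oxygen is O10, and the allyl chain runs from the methylene C7 through C9 to the terminal methylene C3. C11 is the ring carbon next to C13 on the side away from C5, the carbon that lies between the two substituents. On the right, C3 is attached to C11, and O10 is a carbonyl oxygen on C13. So C11-C3 forms and O10-C7 breaks. In the chain, C9-C3 drops to a single bond and C7-C9 rises to a double bond. The ring on the right is a cyclohexadienone, with C11 now carrying four single bonds.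

The six atoms C11, C13, O10, C7, C9 and C3 make up the ring of the transition state, which has the chair shape. The bonds C11-C6, C13-C5, C6-C12 and C4-C5 lie outside that ring, in the rest of the carbocycle. How does each bond stand at the two ends of the path and at the transition state?

Bond by bond, the Wiberg order (IAO basis, at B3LYP-D3(BJ)/def2-SVP) at the reactant end of the path, then at the transition state, then at the product end: C11-C3 0.00, 0.38, 0.93; O10-C7 0.93, 0.27, 0.01; C13-O10 1.08, 1.47, 1.81; C7-C9 1.02, 1.53, 1.96; C11-C13 1.33, 1.16, 0.96; C9-C3 1.97, 1.41, 1.04; C11-C6 1.47, 1.25, 1.03; C13-C5 1.37, 1.18, 1.05; C6-C12 1.41, 1.59, 1.80; C4-C5 1.38, 1.55, 1.69.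

Which of the two, the bond from the ether oxygen to its methylene or the new bond from the chain's end to the ring, has come further? In the calculation, of the bonds that form or break, O10-C7, which breaks, has come furthest at the transition state, 71% of its change in bond order, and C11-C3, which forms, least, 41%. What does the motion over the top look like? There, the transition state has a single imaginary frequency of 368i cm-1; of the stretching of the two forming and breaking bonds in that mode C11-C3 makes up the largest share, 53%.

Now to the charges on the same ten atoms.

Atom by atom, the IAO charge, at B3LYP-D3(BJ)/def2-SVP, in e at the reactant end of the path, then at the transition state, then at the product end: C11 -0.15, -0.15, -0.16; C13 0.21, 0.27, 0.35; O10 -0.32, -0.44, -0.39; C7 -0.04, -0.15, -0.28; C9 -0.14, -0.15, -0.12; C3 -0.28, -0.20, -0.22; C6 -0.13, -0.12, -0.09; C12 -0.15, -0.16, -0.17; C4 0.04, 0.04, 0.06; C5 -0.20, -0.17, -0.16.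

Which atoms change their charge on the way up? The answer concerns the two ends of the breaking ether bond: among the labelled atoms O10 and C7 have become more negative on the way to the transition state, by 0.12 e and 0.11 e, more than any other. O10 sits between the ring carbon C13 and the chain, and C7 is the methylene that ends up as the terminal alkene carbon of the product. How far along is this redistribution at the top? By the computed charges, about half of the shift in charge on the labelled atoms is done by the transition state.

How high is the climb? For this step the calculation gives a barrier of 42.7 kcal/mol in electronic energy above the minimum at the reactant end of the path at M06-2X/def2-TZVP//B3LYP-D3(BJ)/def2-SVP in the gas phase.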